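How high is the barrier on each of the two ways in which the azide `[N-]=[N+]=Nc1cccc(Cl)c1` can add across the double bond of `O=C1C=CCO1`, and what sets the two transition states apart?

Start from the atoms as drawn. The labelled azide is `Clc1cccc([N:6]=[N+:2]=[N-:5])c1`: the aryl ring with its meta chlorine sits on N6, N2 is the central nitrogen, and N5 is the bare terminal nitrogen. The labelled alkene is `O=C1OC[CH:8]=[CH:3]1`: C3 is bonded to the lactone carbonyl carbon, and C8 is bonded to the ring methylene, which carries the ring oxygen.

Each end of the azide can bond to either alkene carbon, and that gives a fork. Path 1 is `Clc1cccc([N:6]=[N+:2]=[N-:5])c1.O=C1OC[CH:8]=[CH:3]1>>O=C1OC[C@@H:8]2[N:5]=[N:2][N:6](c3cccc(Cl)c3)[C@H:3]12`: N6-C3 forms and N5-C8 forms, with the aryl-bearing nitrogen on the carbon next to the carbonyl. Path 2 is `Clc1cccc([N:6]=[N+:2]=[N-:5])c1.O=C1OC[CH:8]=[CH:3]1>>O=C1OC[C@H:8]2[N:6](c3cccc(Cl)c3)[N:2]=[N:5][C@@H:3]12`: N6-C8 forms and N5-C3 forms, with the aryl-bearing nitrogen on the carbon next to the ring methylene. On both paths C3-C8 drops to a single bond, and N6-N2 drops to a single bond.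

The forecaster reasoned that the double bond would be electron-poor by conjugation with the carbonyl, and that C8 would be the natural point of attack for a nucleophile. The forecaster reasoned that N6 would be the more nucleophilic end of the azide, which it is, but on the mistaken ground that the aryl ring would push electron density onto it, when this ring in fact draws density from the N6 lone pair. The forecaster judged that path 1 would pair N6 with the poorer electrophile C3, and that this should raise its barrier. The forecaster expected that path 2 would have the lower barrier.

Unless something else is named, an energy here is an electronic energy at ωB97M-V/def2-TZVP on geometries from B3LYP-D3(BJ)/def2-SVP in the gas phase and a barrier is counted from the separated molecules. The blind forecast that path 2 would have the lower barrier does not hold: the barrier in electronic energy above the separated molecules at ωB97M-V/def2-TZVP//B3LYP-D3(BJ)/def2-SVP in the gas phase on path 2, 19.3 kcal/mol, and that on path 1, 19.5 kcal/mol, are about the same.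

Now follow each path to its saddle point. Each transition state holds the reacting atoms in a ring of five atoms. The optimised structure of path 1 has N6-C3 at 2.10 Å and N5-C8 at 2.06 Å at the transition state of path 1. For how far these bonds have come, bond orders are Wiberg bond orders in the IAO basis, at B3LYP-D3(BJ)/def2-SVP. On average the two forming bonds stand at 38% of their change in bond order at the transition state of path 1. The optimised structure of path 2 has N6-C8 at 2.07 Å and N5-C3 at 2.13 Å at the transition state of path 2. On average the two forming bonds stand at 38% of their change in bond order. Within this second saddle point, N6-C8 and N5-C3 are about equally far along at the transition state of path 2.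

Now the two barriers side by side. The barrier in electronic energy above the separated molecules at ωB97M-V/def2-TZVP//B3LYP-D3(BJ)/def2-SVP in the gas phase of path 1 and that of path 2 lie 0.2 kcal/mol apart, which counts as about the same. Path 2 and path 1 lie too close to name a winner.

What sets the transition states apart? On the balance between the two forming bonds, the synchronicity at the transition state of path 2, 0.98, is larger than that at the transition state of path 1, 0.91. On how far those bonds have come, the mean share of their change in bond order that the two forming bonds have made at the transition state of path 2, 38%, and that at the transition state of path 1, 38%, are about the same. As to the position along the reaction coordinate, the transition state is early in both paths. The two products come next: the reaction energy in electronic energy between the separate, relaxed molecules of the two sides at ωB97M-V/def2-TZVP//B3LYP-D3(BJ)/def2-SVP in the gas phase on path 2, -24.7 kcal/mol, and that on path 1, -25.6 kcal/mol, are about the same. The barriers also stand at the geometry's own level, where the barrier in electronic energy above the separated molecules at B3LYP-D3(BJ)/def2-SVP in the gas phase on path 2, 13.8 kcal/mol, is higher than that on path 1, 12.3 kcal/mol.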